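How much of the new ring bond exists when this open chain reaches its transition state?

The step as drawn is `FC(F)(F)[C:5](=[CH2:9])[N-:6][N+:3]#[C:4]c1ccoc1>>FC(F)(F)[C:5]1=[N:6][N:3]=[C:4](c2ccoc2)[CH2:9]1`.

As drawn, from left to right, this step is a 1,5-electrocyclisation of an N-vinyl nitrile imine.

Start with the atoms. The chain runs C9, C5, N6, N3, C4. C9 is a terminal methylene, doubly bonded to C5, and C5 also carries the trifluoromethyl group. N6 bears the formal negative charge and N3 the formal positive charge. C4, triply bonded to N3, carries a furan ring. C4-C9 forms and joins the two ends of the chain, so a five-membered ring closes, and the product holds no formal charges. In the drawing, C5-C9 drops to a single bond, N6-C5 rises to a double bond, and C4-N3 drops to a double bond.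

The formal charges stand on the two nitrogens, while the new bond joins two carbons. What charge do those carbons carry? By bond order is meant the Wiberg bond order in the IAO basis, by charge the IAO charge, at B3LYP-D3(BJ)/def2-SVP. The reactant has -0.35 e on C9 at the reactant end of the path and 0.02 e on C4. The saddle point then has -0.36 e on C9 at the transition state and 0.06 e on C4.

How long is the forming bond at that saddle point? The optimised structure, with a single imaginary frequency of 434i cm-1, has C4-C9 measuring 2.36 Å at the transition state. The ring product has C4-C9 measuring 1.51 Å at the product end of the path.

How much of the bond is there at this point? The saddle point shows a C4-C9 bond order of 0.34 at the transition state, and C4-C9 has made 28% of its change in bond order. In terms of position, the transition state is early. As for its course, the path runs in one stage.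

What do the remaining bonds of the chain look like at this same point? Around C5, the structure has a C5-C9 bond order of 1.52 at the transition state and an N6-C5 bond order of 1.35. Around N3, it has a C4-N3 bond order of 1.95 and an N6-N3 bond order of 1.35.

How high is the climb to this structure? The setting, unless another is named: free energy (harmonic, 1 atm), ωB97M-V/def2-TZVP//B3LYP-D3(BJ)/def2-SVP, the gas phase, with a barrier measured from the minimum at the reactant end of the path. The calculation arrives at a barrier of 15.2 kcal/mol in free energy (harmonic, 1 atm) above the minimum at the reactant end of the path at ωB97M-V/def2-TZVP//B3LYP-D3(BJ)/def2-SVP in the gas phase.

Where does the step end once the ring has closed? For the ring product, the computed value is a -44.7 kcal/mol reaction energy in free energy (harmonic, 1 atm) between the minima at the two ends of the path at ωB97M-V/def2-TZVP//B3LYP-D3(BJ)/def2-SVP in the gas phase.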